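Start with the bonds in this drawing: `CCO[C:1]1=[CH:3][CH:8]=[CH:5][C:9](C)(C)[S:2]1>>CCO[C:1](/[CH:3]=[CH:8]\[CH:5]=[C:9](C)C)=[S:2]`. S2-C9 breaks. S2-C1 rises to a double bond, C9-C5 rises to a double bond, and C8-C3 rises to a double bond. C5-C8 drops to a single bond, and C3-C1 drops to a single bond. The ring as drawn has six atoms, C1 carries the ethoxy group, and C9 carries the two methyl groups. As drawn, from left to right, this step is a six-electron ring opening of a 2H-thiopyran, in which the bond from sulfur to the saturated ring carbon breaks, to an open-chain thiocarbonyl compound with a cis middle double bond.

Two structures on a page tell me which bonds change, and they give me no height for the climb between them. How high is the saddle point? Which number do I write in my notebook, when one saddle point can be quoted in several kinds of energy? And from where do I count?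

To have a figure to work with: what follows is electronic energy at ωB97M-V/def2-TZVP on geometries from B3LYP-D3(BJ)/def2-SVP in the gas phase wherever nothing else is named, with each barrier counted from the reactant at its lowest located minimum. For this step the calculation has a 25.4 kcal/mol barrier in electronic energy above the reactant at its lowest located minimum at ωB97M-V/def2-TZVP//B3LYP-D3(BJ)/def2-SVP in the gas phase.

Next I go through the kinds of energy, one at a time. With zero-point energy, the climb stands at a 24.1 kcal/mol barrier in electronic energy with zero-point energy above the reactant at its lowest located minimum at ωB97M-V/def2-TZVP//B3LYP-D3(BJ)/def2-SVP in the gas phase. As a shift, going from electronic energy to electronic energy with zero-point energy at B3LYP-D3(BJ)/def2-SVP in the gas phase lowers the barrier, counted from the reactant at its lowest located minimum, by 1.3 kcal/mol.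

Enthalpy is the next kind, and here the optimised structures give a 24.0 kcal/mol barrier in enthalpy above the reactant at its lowest located minimum at ωB97M-V/def2-TZVP//B3LYP-D3(BJ)/def2-SVP in the gas phase. On the shift, going from electronic energy to enthalpy at B3LYP-D3(BJ)/def2-SVP in the gas phase lowers the barrier, counted from the reactant at its lowest located minimum, by 1.4 kcal/mol.

Free energy is the number a synthetic chemist tends to ask for, and the harmonic treatment puts it at a 24.2 kcal/mol barrier in free energy (harmonic, 1 atm) above the reactant at its lowest located minimum at ωB97M-V/def2-TZVP//B3LYP-D3(BJ)/def2-SVP in the gas phase. Seen as a shift, going from electronic energy to free energy (harmonic, 1 atm) at B3LYP-D3(BJ)/def2-SVP in the gas phase lowers the barrier, counted from the reactant at its lowest located minimum, by 1.2 kcal/mol.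

The soft vibrations can be handled another way. Grimme's treatment gives each vibration an entropy between that of a harmonic oscillator and that of a free rotor, the softer the vibration the closer to the rotor, while zero-point energy and enthalpy stay harmonic. Treated like this, the step shows a 24.2 kcal/mol barrier in free energy (low modes after Grimme, 1 atm) above the reactant at its lowest located minimum at ωB97M-V/def2-TZVP//B3LYP-D3(BJ)/def2-SVP in the gas phase.

Then comes the standard state. The harmonic treatment at the other standard state shows a 24.2 kcal/mol barrier in free energy (harmonic, 1 M) above the reactant at its lowest located minimum at ωB97M-V/def2-TZVP//B3LYP-D3(BJ)/def2-SVP in the gas phase. The Grimme treatment at that standard state shows a 24.2 kcal/mol barrier in free energy (low modes after Grimme, 1 M) above the reactant at its lowest located minimum at ωB97M-V/def2-TZVP//B3LYP-D3(BJ)/def2-SVP in the gas phase.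

That leaves the question of where the count begins. The minimum at the reactant end of the path is a starting point of its own, and from it the calculation has a 23.0 kcal/mol barrier in electronic energy above the minimum at the reactant end of the path at ωB97M-V/def2-TZVP//B3LYP-D3(BJ)/def2-SVP in the gas phase.

Where does the step lead? The path ends with a reaction energy in electronic energy between the minima at the two ends of the path at ωB97M-V/def2-TZVP//B3LYP-D3(BJ)/def2-SVP in the gas phase that comes to 7.9 kcal/mol. The geometry method shows a reaction energy in electronic energy between the minima at the two ends of the path at B3LYP-D3(BJ)/def2-SVP in the gas phase that comes to 3.3 kcal/mol.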